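In `CC(=O)[CH:3]=[N+:4]=[N-:1].C[N:5]=[CH2:7]>>CC(=O)[C@H:3]1[N:4]=[N:1][N:5](C)[CH2:7]1`, the bonds that have to be made are C3-C7 and N1-N5, and none has to be broken outright. The step drawn here, read from left to right, is a 1,3-dipolar cycloaddition of a diazo compound to an imine. On the left stand two molecules. The first, `CC(=O)[CH:3]=[N+:4]=[N-:1]`, is the diazo compound: C3 carries a hydrogen and an acetyl group, N4 bears a formal positive charge, and the terminal atom N1 bears a formal negative charge. The second, `[CH2:7]=[N:5]C`, is the imine, with a methylene end at C7 and a methyl group on N5. C3-N4 drops to a single bond, and C7-N5 drops to a single bond. On the right stands one molecule, `CC(=O)[C@@H:3]1[CH2:7][N:5](C)[N:1]=[N:4]1`, a ring of five atoms in which N4, N1 and N5 form an unbroken run of three nitrogens. This ring is drawn with a double bond between N4 and N1 and with no formal charges. C3 is a stereocentre in the product, and the drawing gives it one configuration. Both reaction energies are taken between the separate, relaxed molecules of the two sides, the reactant side's energy being taken off the product side's; everything here is at B3LYP-D3(BJ)/def2-SVP in the gas phase, the geometries and harmonic frequencies too; throughout this class two molecules become one. For this step the calculation gives a reaction energy of -23.2 kcal/mol in electronic energy and of -18.3 kcal/mol with zero-point energy: its correction is +4.9 kcal/mol. The correction is a change in zero-point energy, the energy that every vibration keeps even at absolute zero: one molecule made from two has more vibrations than the two had together. Class aside, over 22,029 computed steps in which two molecules become one, none larger than 28 non-hydrogen atoms, +4.5 kcal/mol is the median correction, and from +3.4 kcal/mol to +5.6 kcal/mol lie four in five; so a step of no known class is estimated by its electronic reaction energy plus 4.5 kcal/mol, with 1.1 kcal/mol as the margin. That count is mostly of cycloadditions, though, and a whole class of any kind can lie outside its margin. Within the class, over 68 counted steps, the correction has its median at +4.9 kcal/mol; +4.3 kcal/mol to +5.5 kcal/mol holds four of five; this step's own correction lies inside that range. On a further step of the class the estimate of the reaction energy with zero-point energy is its electronic reaction energy plus 4.9 kcal/mol, give or take 0.6 kcal/mol, as far as that range reaches from the median; the margins told here describe the correction's spread, not the reaction energy's accuracy. On this step, by the count of molecules alone, -23.2 kcal/mol plus 4.5 kcal/mol gives -18.7 kcal/mol, 0.4 kcal/mol from the computed -18.3 kcal/mol: inside the count's margin of 1.1 kcal/mol. With the class's median, -23.2 kcal/mol plus 4.9 kcal/mol, the estimate for this step, -18.3 kcal/mol, meets the computed value to the tenth; here the class's rule comes nearer.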